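The bonds to make and break come first, and I read them off the drawn step: `C/[CH:7]=[CH:4]/[CH-:9][N+:2](c1c(F)c(F)c(F)c(F)c1F)=[CH2:3]>>C[C@@H:7]1[CH2:3][N:2](c2c(F)c(F)c(F)c(F)c2F)[CH:9]=[CH:4]1`. One bond forms: C3-C7. As drawn, nothing breaks. N2-C3 drops to a single bond. C4-C7 drops to a single bond. C9-C4 rises to a double bond.

Now I walk along the left side, atom by atom. C7 carries the methyl group and is double-bonded to C4. C4 is joined to C9. C9 bears the formal negative charge. N2 bears the formal positive charge, and it holds the pentafluorophenyl ring. C3 is a methylene end, double-bonded to N2. So C3 and C7 stand at the two ends of one chain of five atoms.

Then the right side. Both formal charges are gone. The drawn product holds a five-membered ring. Its members are C3, N2, C9, C4 and C7. C7 still carries the methyl group, and it is now a stereocentre, drawn with one configuration. N2 still holds the pentafluorophenyl ring. C3 is now a ring methylene.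

The step drawn here, read from left to right, is a 1,5-electrocyclisation of a C-vinyl azomethine ylide.

I fix my terms before I follow the path. Unless something else is named, an energy here is an electronic energy at B3LYP-D3(BJ)/def2-SVP in the gas phase and a barrier is counted from the minimum at the reactant end of the path. Bond orders are Wiberg bond orders in the IAO basis.

My yardstick along the path is C3-C7, the bond that forms. Where does the transition state lie? The transition state is reached at 44% of the stretch of the path in which the bonds change. I stop there and look at C3-C7: once 44% of the stretch of the path in which the bonds change lies behind, the electronic energy at B3LYP-D3(BJ)/def2-SVP in the gas phase has come to 8.6 kcal/mol above the minimum at the reactant end of the path; C3-C7 measures 2.53 Å (bond order 0.42).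

How high is the barrier? The calculation puts it at an 8.6 kcal/mol barrier at B3LYP-D3(BJ)/def2-SVP in the gas phase, in electronic energy, above the minimum at the reactant end of the path. Beside it stands a 7.9 kcal/mol barrier at ωB97M-V/def2-TZVP//B3LYP-D3(BJ)/def2-SVP in the gas phase, in electronic energy, above the minimum at the reactant end of the path.

Is the transition state early or late? Judged by how far the bond change has come at the transition state, 30% (under 40% early, over 60% late), the transition state is early; the per cent of the stretch says where it lies on the way, which is another measure. Along the path the bonds change in one stage.

Where does C3-C7 reach half of its change? C3-C7 reaches half of its change at 57% of the stretch of the path in which the bonds change. I keep my eye on C3-C7: once 74% of the stretch of the path in which the bonds change lies behind, the electronic energy at B3LYP-D3(BJ)/def2-SVP in the gas phase has come to 1.4 kcal/mol below the minimum at the reactant end of the path; C3-C7 measures 2.09 Å (bond order 0.78). At 74% of that stretch the path is not yet at its end: the energy there lies 43.2 kcal/mol above the minimum at the product end of the path. The step comes to a -44.6 kcal/mol reaction energy at B3LYP-D3(BJ)/def2-SVP in the gas phase, in electronic energy, between the minima at the two ends of the path.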